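Start with the groups. In `C[c:3]1[n:4][cH:1][cH:9][n:7][n:2]1.CC(=O)O[CH:10]=[CH2:5]>>CC(=O)O[C@@H:10]1[C@:3]2(C)[N:4]=[CH:1][C@@H:9]([N:7]=[N:2]2)[CH2:5]1` a methyl group sits on C3 of the six-membered ring, and C3 stands between two nitrogens, N2 and N4. Straight across the ring lies C9, which carries a hydrogen and has C1 and N7 as neighbours. C1 carries a hydrogen too, so the methyl group is the one substituent on the ring. On the other partner, C10 carries the acetoxy group through its oxygen, along with one hydrogen, and C5 is a plain methylene end.

The product tells us how the pieces join. C3-C10 forms, and C9-C5 forms. The carbon with the methyl group therefore ends up bonded to the carbon with the acetoxy group, and the methylene carbon ends up on the ring carbon that carries only a hydrogen. C3 now has four bonds to non-hydrogen atoms: the methyl carbon, N2, N4 and C10. Nothing leaves in this step, and the nitrogen pair N2 and N7 stays in the molecule. The drawn product is a bicycle with C3 and C9 as bridgeheads and three two-atom bridges between them. One bridge is N4 and C1, with a carbon-nitrogen double bond. One is N2 and N7, with a nitrogen-nitrogen double bond. The third is C10 and C5, which is saturated and carries the acetoxy group on C10.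

How high is the barrier on the way to that bicycle?

Energies are electronic, at B3LYP-D3(BJ)/def2-SVP; the barrier is counted from the complex of the two partners; each number in a solvent rests on single points at the gas-phase geometries and is set against the gas phase; 0.5 kcal/mol or less counts as about the same. The calculation finds a barrier of 26.3 kcal/mol in the gas phase for this addition of C10 and C5 across C3 and C9. For acetonitrile, the conductor-like model lowers the barrier by 0.9 kcal/mol; SMD lowers it by 0.8 kcal/mol. For toluene, the conductor-like model lowers the barrier by 0.5 kcal/mol; SMD leaves it unchanged to the tenth of a kcal/mol: both count as about the same as in the gas phase. Between the two solvents in the conductor-like model the barrier differs by 0.4 kcal/mol, which counts as about the same. The charges are IAO charges. The labelled atoms are the six ring atoms C3, N4, C1, C9, N7 and N2 and the two alkene carbons C10 and C5: at them C3-C10 and C9-C5 form, N2-N7 and N4-C1 rise to double bonds, and C10-C5, C3-N2, N7-C9, C3-N4 and C1-C9 drop to single bonds. At the transition state the labelled atoms bear about as much charge, signs aside, as at the reactant end of the path. In every 100 steps computed alike whose labelled atoms bear about as much charge, signs aside, at the transition state, acetonitrile in the conductor-like model lowers the barrier in 48, raises it in 17 and leaves it about the same in 35: this step belongs to the 48 with the lower barrier; in SMD acetonitrile lowers this step's barrier.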